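We have the step on the board, `C1C[C:2]([CH3:5])=[C:7]([CH-:1][N+:9]#[C:3]C2CC2)C1>>C1C[C:2](=[CH2:5])/[C:7](=[CH:1]\[N:9]=[CH:3]\C2CC2)C1`, and we start by reading off what sits on the reacting atoms. The five-membered ring holds a double bond between C2 and C7. C2 carries the methyl carbon C5, and H5 is one of the hydrogens on C5. C7 carries C1, which has the formal negative charge and is joined to N9, which has the formal positive charge. N9 is triple-bonded to C3, and C3 bears a cyclopropyl ring.

Going across the arrow, H5-C5 breaks and H5-C3 forms. In the drawn product, C5-C2 rises to a double bond, C7-C1 rises to a double bond, C2-C7 drops to a single bond and N9-C3 drops to a double bond. As drawn, from left to right, this step is a [1,6] shift of hydrogen from a methyl group, cis to the dipole on the far carbon of the vinyl group, to the nitrile carbon of a C-vinyl nitrile ylide, giving a 2-azatriene.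

The saddle point and the minima on both sides were optimised at B3LYP-D3(BJ)/def2-SVP, and every other level we use is a single point on those geometries. So what do we want to know? How high is the barrier of this step, and how much does that number differ from level to level?

Our convention for the board: unless something else is named, an energy here is an electronic energy at B3LYP-D3(BJ)/def2-SVP in the gas phase and a barrier is counted from the reactant at its lowest located minimum.

We take the shifts ahead of the barriers. The first candidate keeps the name of the functional and changes the basis set. From B3LYP-D3(BJ)/def2-SVP to B3LYP-D3(BJ)/6-31G(d)//B3LYP-D3(BJ)/def2-SVP the barrier, counted from the reactant at its lowest located minimum, moves by 0.2 kcal/mol: the two values count as about the same; both barriers are in electronic energy in the gas phase. Now come two levels with other functionals, each with its own basis set. From B3LYP-D3(BJ)/def2-SVP to ωB97M-V/def2-TZVP//B3LYP-D3(BJ)/def2-SVP the barrier, counted from the reactant at its lowest located minimum, rises by 2.8 kcal/mol; both barriers are in electronic energy in the gas phase. Next on the board, from B3LYP-D3(BJ)/def2-SVP to ωB97X-D/6-311+G(d,p)//B3LYP-D3(BJ)/def2-SVP the barrier, counted from the reactant at its lowest located minimum, rises by 1.6 kcal/mol; both barriers are in electronic energy in the gas phase.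

Now the barriers themselves, in the same order. Our starting entry is a 15.1 kcal/mol barrier at B3LYP-D3(BJ)/def2-SVP in the gas phase, in electronic energy, above the reactant at its lowest located minimum. The next line carries a 15.3 kcal/mol barrier at B3LYP-D3(BJ)/6-31G(d)//B3LYP-D3(BJ)/def2-SVP in the gas phase, in electronic energy, above the reactant at its lowest located minimum. Beneath it we write a 17.9 kcal/mol barrier at ωB97M-V/def2-TZVP//B3LYP-D3(BJ)/def2-SVP in the gas phase, in electronic energy, above the reactant at its lowest located minimum. The final line of this column holds a 16.7 kcal/mol barrier at ωB97X-D/6-311+G(d,p)//B3LYP-D3(BJ)/def2-SVP in the gas phase, in electronic energy, above the reactant at its lowest located minimum.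

What about the other end of the arrow, the product with its new double bonds? We start a second column and enter a reaction energy of -20.0 kcal/mol at B3LYP-D3(BJ)/def2-SVP in the gas phase, in electronic energy, between the reactant and the product, each at its lowest located minimum. Its next line carries a reaction energy of -20.9 kcal/mol at B3LYP-D3(BJ)/6-31G(d)//B3LYP-D3(BJ)/def2-SVP in the gas phase, in electronic energy, between the reactant and the product, each at its lowest located minimum. Beneath that we write a reaction energy of -23.7 kcal/mol at ωB97M-V/def2-TZVP//B3LYP-D3(BJ)/def2-SVP in the gas phase, in electronic energy, between the reactant and the product, each at its lowest located minimum. The column closes with a reaction energy of -22.4 kcal/mol at ωB97X-D/6-311+G(d,p)//B3LYP-D3(BJ)/def2-SVP in the gas phase, in electronic energy, between the reactant and the product, each at its lowest located minimum.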